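A: Start with the bonds. In `N=[c:8]1[c:1](=O)[nH:2][c:4]1=O` two ring bonds have to go: C1-C8 breaks and N2-C4 breaks. No new bond forms between atoms that were apart.

B: Read me the ring, so that I can see the cut.

A: The drawn ring has four members: C8, C1, N2 and C4. C8 carries the imine nitrogen outside the ring, C1 and C4 each carry an oxygen, and N2 carries a hydrogen. The two bonds that break lie opposite each other, so the ring falls into two pieces, each keeping one ring bond.

B: Which atoms stay joined?

A: C8 and C4 go off as `N=[C:8]=[C:4]=O`. C1 and N2 go off as `O=[C:1]=[NH:2]`. As drawn, each fragment is a chain of cumulated double bonds.

B: And the saddle point?

A: At the saddle point the reacting atoms form a ring of four atoms. That structure and the minima on both sides of it were optimised at B3LYP-D3(BJ)/def2-SVP; the other levels are single points on those structures.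

B: Then my questions. How high is the climb out of the reactant minimum? How far does that number move when the level changes? What does the dispersion term do to it?

A: The convention comes before any number: the level is B3LYP-D3(BJ)/def2-SVP in the gas phase and the energies are given in electronic energy, unless something else is named; a barrier is counted from the minimum at the reactant end of the path.

B: Now the barriers, one level after another.

A: For this ring opening, with the saddle point and the minima on both sides kept as optimised at B3LYP-D3(BJ)/def2-SVP, the barrier in electronic energy above the minimum at the reactant end of the path in the gas phase comes to 62.7 kcal/mol at B3LYP-D3(BJ)/def2-SVP, 62.8 kcal/mol at B3LYP/def2-SVP, 64.8 kcal/mol at M06-2X/def2-TZVP and 65.7 kcal/mol at ωB97M-V/def2-TZVP.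

B: What about the energy between the two ends of the path?

A: At the level of the geometries the calculation finds a reaction energy in electronic energy between the minima at the two ends of the path at B3LYP-D3(BJ)/def2-SVP in the gas phase that comes to 50.7 kcal/mol. With the dispersion term left out there is a reaction energy in electronic energy between the minima at the two ends of the path at B3LYP/def2-SVP//B3LYP-D3(BJ)/def2-SVP in the gas phase that comes to 49.4 kcal/mol.

B: And the two remaining levels?

A: Next comes a reaction energy in electronic energy between the minima at the two ends of the path at M06-2X/def2-TZVP//B3LYP-D3(BJ)/def2-SVP in the gas phase that comes to 49.6 kcal/mol. The fourth value is a reaction energy in electronic energy between the minima at the two ends of the path at ωB97M-V/def2-TZVP//B3LYP-D3(BJ)/def2-SVP in the gas phase that comes to 51.6 kcal/mol.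

B: Back to the barrier. What is the dispersion term worth?

A: For this saddle point, at B3LYP-D3(BJ)/def2-SVP, in electronic energy, the D3(BJ) dispersion term moves the barrier, counted from the minimum at the reactant end of the path, by 0.2 kcal/mol, which counts as about the same.

B: And the shifts against the level of the geometries, in the same order?

A: In electronic energy in the gas phase, the change from B3LYP-D3(BJ)/def2-SVP to M06-2X/def2-TZVP//B3LYP-D3(BJ)/def2-SVP raises the barrier, counted from the minimum at the reactant end of the path, by 2.1 kcal/mol.

B: And the other one?

A: In electronic energy in the gas phase, the change from B3LYP-D3(BJ)/def2-SVP to ωB97M-V/def2-TZVP//B3LYP-D3(BJ)/def2-SVP raises the barrier, counted from the minimum at the reactant end of the path, by 3.0 kcal/mol.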